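Which atoms of the two molecules react in this step, and what does each of them carry? In `C[N-:5][N+:3]#[C:9]C(F)(F)F` a trifluoromethyl group sits on C9 and a methyl group on N5, while in `CS[C:8]#[C:1]C` a methylthio group sits on C8 and a methyl group on C1; the product as drawn is `CS[c:8]1[n:5](C)[n:3][c:9](C(F)(F)F)[c:1]1C`. The step drawn here, read from left to right, is a 1,3-dipolar cycloaddition of a nitrile imine to an alkyne. The molecule with the trifluoromethyl group is a chain of three atoms, N5, N3 and C9, with a formal negative charge on N5, a formal positive charge on N3 and a triple bond between N3 and C9. Its partner is an internal alkyne, with C1 and C8 joined by a triple bond and a substituent on each end. Two new bonds form, C9-C1 and N5-C8, and each end of the chain takes one end of the alkyne. The product is a pyrazole: its ring of five atoms holds C8, N5, N3, C9 and C1, and no formal charge remains on N3 or N5. Neither C9-N3 nor C1-C8 is drawn triple in that ring. The zero of every barrier is the separated molecules; the barriers told here are electronic energies, all at B3LYP-D3(BJ)/def2-SVP; the structures are the gas-phase ones throughout, and a solvent model is laid on them in single-point calculations. This step's barrier is 3.7 kcal/mol in the gas phase and 7.1 kcal/mol in a conductor-like polarizable continuum model of acetonitrile: the change of medium shifts the barrier by +3.4 kcal/mol. Taking the 341 counted steps of the class together, a median shift of +2.1 kcal/mol is found, and a span of +1.3 kcal/mol to +3.1 kcal/mol for eight of ten; this step is one of the counted; it lies above that span. If a further step of this class is in question, add 2.1 kcal/mol to the value in the gas phase, and the result estimates that step's barrier in the conductor-like model of acetonitrile; the margin that goes with the estimate is 1.0 kcal/mol, the farthest that the span runs from its median; no error of a continuum model is in that margin, only the spread of the shift. Taking this step as the case, 3.7 kcal/mol plus 2.1 kcal/mol is 5.8 kcal/mol; in the conductor-like model of acetonitrile the calculation finds 7.1 kcal/mol, and that leaves 1.3 kcal/mol, outside the margin; the barrier in the gas phase, left as it is, lies 3.4 kcal/mol from the value computed in the conductor-like model of acetonitrile.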